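`C=CC(=O)[CH2:9][NH2:2]>>C=CC(=O)[C-:9]=[NH2+:2].[H][H]` is the first reaction and `O[C@H]1CO[CH:8]=[N:5][CH2:11]1>>O[C@H]1C[O+]=[CH:8][NH:5][CH-:11]1` is the second reaction. Do two barriers keep their order and their distance from each other on the way from electronic energy to free energy?

The first reaction starts from `C=CC(=O)[CH2:9][NH2:2]`, an open chain of four carbons. A vinyl group stands at one end, a ketone carbonyl group comes next, and the carbonyl carbon is joined to the methylene carbon C9. C9 carries the two hydrogens H9a and H9b and a primary amino group, whose nitrogen is N2. Both named hydrogens leave the same carbon. C9-H9a breaks, C9-H9b breaks, and H9a-H9b forms between the two departing hydrogens. C9-N2 rises to a double bond. Two molecules are there at the end. One is dihydrogen, `[H][H]`. The other is `C=CC(=O)[C-:9]=[NH2+:2]`, in which C9 is drawn bare of hydrogen and with a negative formal charge, while N2 keeps its two hydrogens and takes a positive formal charge. The vinyl group and the carbonyl group are drawn unchanged. At the transition state three of the four named atoms form a ring, and a bond that changes lies outside it.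

The second reaction starts from `O[C@H]1CO[CH:8]=[N:5][CH2:11]1`. This molecule is a six-membered ring that holds one oxygen and one nitrogen, and a hydroxyl group stands on a ring carbon that is a stereocentre. C8 lies between the ring oxygen and N5 and is drawn with a double bond to N5. On the other side of N5 stands the methylene carbon C11, which is also joined to the carbon with the hydroxyl group, and H11 is one of the hydrogens on C11. H11 moves from C11 to the neighbouring N5: C11-H11 breaks and N5-H11 forms. C8-N5 drops to a single bond. The product is `O[C@H]1C[O+]=[CH:8][NH:5][CH-:11]1`, and the ring stays closed. C11 is drawn with a negative formal charge, N5 now carries the former H11, and the ring oxygen is drawn with a double bond to C8 and a positive formal charge. The hydroxyl group and its stereocentre are drawn unchanged.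

Read side by side, the drawings share several features. Each reaction begins from one neutral molecule built of carbon, hydrogen, nitrogen and oxygen. In each, a bond from carbon to hydrogen breaks at a methylene carbon that is joined to nitrogen, and that carbon is drawn with a negative formal charge at the end, balanced by a positive formal charge on a heteroatom. In each, one new bond to hydrogen forms and a carbon-nitrogen bond changes its drawn order. The differences are several too. One reactant is an open chain with a vinyl ketone, the other a ring with a hydroxyl group. In the first reaction two hydrogens leave carbon and bond to each other; in the second reaction one hydrogen leaves carbon and bonds to nitrogen. The carbon-nitrogen bond goes from single to double in the first reaction and from double to single in the second reaction. The positive formal charge ends on nitrogen in the first reaction and on oxygen in the second reaction. Dihydrogen is there at the end of the first reaction as a separate molecule, whereas every atom of the second reaction's reactant stays in the one ring compound. On the count of molecules and on the part of hydrogen, the first reaction turns one molecule into two, the second reaction one into one; in both a hydrogen is among the atoms whose bonds form or break.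

How high is each barrier, and in which kind of energy? All barriers here stand at ωB97M-V/def2-TZVP on geometries from B3LYP-D3(BJ)/def2-SVP in the gas phase; each barrier is counted from the minimum at the reactant end of the path. Temperature 298.15 K; zero-point and thermal terms from the frequencies at B3LYP-D3(BJ)/def2-SVP. The barrier of the first reaction, kind by kind, in kcal/mol: 77.9 (electronic energy), 71.8 (with zero-point energy), 71.8 (enthalpy), 72.3 (free energy, harmonic, 1 atm), 72.0 (free energy, low modes after Grimme, 1 M). For the second reaction, in kcal/mol: 75.6 in electronic energy, 71.9 with zero-point energy, 71.9 as an enthalpy, 71.9 as a free energy (harmonic, 1 atm), 72.0 as a free energy (low modes after Grimme, 1 M).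

What does the zero-point energy do to each barrier? In the calculation, adding zero-point energy moves the first reaction's barrier by -6.1 kcal/mol and the second reaction's by -3.7 kcal/mol: the first reaction's step is the lower by 2.4 kcal/mol. What does the passage from enthalpy to free energy add? At that passage, going from enthalpy to free energy (harmonic, 1 atm) moves the first reaction's barrier by +0.5 kcal/mol and the second's by 0.0 kcal/mol: about the same step in both. Moving the standard state from 1 atm to 1 M leaves both free-energy barriers as they are: in each reaction one species goes in and one saddle point comes out. Where do the two zero-point steps stand among other computed reactions of their own kinds? Among its like, the first reaction's zero-point step, -6.1 kcal/mol, lies between the first and the last tenth of the 1,588 computed reactions in which one molecule ends as more: median -4.2 kcal/mol, first and last tenth -6.1 kcal/mol and -2.3 kcal/mol. In the same way, the second reaction's zero-point step, -3.7 kcal/mol, lies between the first and the last tenth of the 5,363 computed reactions in which one molecule stays one: median -2.2 kcal/mol, first and last tenth -3.9 kcal/mol and -0.9 kcal/mol. What has become of the order and the distance of the two barriers? From one end of the series to the other, in electronic energy the first reaction's barrier is the higher by 2.3 kcal/mol; in free energy (low modes after Grimme, 1 M) the two are equal: the gap has closed. As for the zero-point term in this pair, the zero-point step is the lower for the reaction whose molecule ends as more, as in 73 of 100 pairs of this kind.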